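At the reactant end of the path, before any bond has started to change, the molecule is `C/[C:9](=[CH:7]/[C:8](c1ccc([N+](=O)[O-])cc1)=[O:5])[O:3][CH:4]=O`, and the other end of the same path is `C[C:9](/[CH:7]=[C:8](/c1ccc([N+](=O)[O-])cc1)[O:5][CH:4]=O)=[O:3]`.

As drawn, from left to right, this step is a 1,5-shift of an acyl group between the two oxygens of an enol ester of a 1,3-dicarbonyl compound.

What stands at the reacting atoms of the reactant? O3 is a singly bonded oxygen between C9 and C4. C4 carries one hydrogen and a doubly bonded oxygen, and this formyl group is the acyl group of the step. C9 bears a methyl group and is double-bonded to C7. C7 carries one hydrogen and joins C9 to C8. C8 is a carbonyl carbon, double-bonded to O5, and it bears a para-nitrophenyl group. The nitro group stands on that benzene ring opposite the point where the ring meets C8.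

Which bonds form and which break? One of each: O5-C4 forms and O3-C4 breaks. C4 thus moves from O3 to O5, and it keeps its hydrogen and its doubly bonded oxygen on both sides of the reaction.

What becomes of the atoms between the two oxygens? The chain O3, C9, C7, C8, O5 keeps its sequence of atoms, and its bonds change their orders. C8-C7 rises to a double bond. C9-O3 rises to a double bond. O5-C8 drops to a single bond. C7-C9 drops to a single bond.

What does the product hold at these atoms? C9 is now a ketone carbon, with the methyl group and a doubly bonded O3. C8 bears the para-nitrophenyl group and is double-bonded to C7, which still carries its hydrogen. O5 is now the singly bonded oxygen, standing between C8 and C4.

Do the two ends of the chain differ? They do, as drawn: next to O3 stands C9 with the methyl group, and next to O5 stands C8 with the para-nitrophenyl group. Reactant and product are therefore two different molecules with the same atoms.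

How far have O5-C4 and O3-C4 come at the saddle point between these two structures?

At B3LYP-D3(BJ)/def2-SVP in the gas phase: electronic energies, counted from the minimum at the reactant end of the path; a bond's progress is the share made of its change in Wiberg bond order between the path's two ends. 10.6 kcal/mol is the barrier, +0.4 kcal/mol the reaction energy. The saddle point in numbers: O5-C4 1.68 Å (bond order 0.53) and O3-C4 1.69 Å (bond order 0.52). On the mean the two forming and breaking bonds have come 51% of their way at the saddle point; the 73 steps of its class computed alike show a median of 50%, eight of ten between 49% and 51%: this step lies at the upper edge of that span, within a point of its end. Halved at the median of their reaction energies, +0.3 kcal/mol, these steps show a median of 50% at the saddle points of the half with the lower reaction energies and of 51% in the other half: within a point of each other: in this class the two halves do not part; this step is of the half with the higher reaction energies. Three classes computed alike, in the order of their median reaction energies, each with that median and with the median of how far the bonds have come at its saddle points: a diimide reduction of an alkene, 222 steps: -71.4 kcal/mol, 21%; a hetero-Diels-Alder reaction of a diene with a heterodienophile, 614 steps: -15.4 kcal/mol, 43%; this step's class, 73 steps: +0.3 kcal/mol, 50%. Within one point of the median of this step's class: there lie eight of ten or more of its steps, and so much a next step of the class has to allow for.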